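`COC(=O)[N-:7]/[N+:4](C)=[N:6]/C.C[C:3]#[CH:9]`

Five atoms make up the ring in which the bonds change: N7, N4 and N6 from the nitrogen chain of the first reactant, C3 and C9 from the triple bond of the second. The reaction as drawn is `COC(=O)[N-:7]/[N+:4](C)=[N:6]/C.C[C:3]#[CH:9]>>COC(=O)[N:7]1[N:4](C)[N:6](C)[CH:9]=[C:3]1C`. The step drawn here, read from left to right, is a 1,3-dipolar cycloaddition of an azimine to an alkyne. In the first reactant, `C/[N:6]=[N+:4](\C)[N-:7]C(=O)OC`, three nitrogens stand in a row. N7 at one end bears the formal negative charge and a methoxycarbonyl group; N4 in the middle bears the formal positive charge and a methyl group; N6 at the other end bears a methyl group and is joined to N4 by a double bond. In the second reactant, `[CH:9]#[C:3]C`, C9 carries a hydrogen and C3 a methyl group. Two new bonds must form, N6-C9 and N7-C3, and these close the ring. N6-N4 drops to a single bond. C9-C3, drawn triple on the left, is drawn double on the right. The drawn product, `COC(=O)[N:7]1[C:3](C)=[CH:9][N:6](C)[N:4]1C`, is a ring of five atoms, three nitrogens in a row and two carbons. The methoxycarbonyl group stays on N7 and the methyl group on C3, and C9 keeps its hydrogen.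

Bond orders are Wiberg bond orders in the IAO basis. In how many stages do the bonds change? Along the path the bonds change in one stage. What follows is electronic energy at B3LYP-D3(BJ)/def2-SVP in the gas phase wherever nothing else is named, with each barrier counted from the complex of the two partners. The atoms to look at are N6 with C9 and N7 with C3. 24% into the stretch of the path in which the bonds change, the electronic energy at B3LYP-D3(BJ)/def2-SVP in the gas phase stands at 13.4 kcal/mol above the complex of the two partners; N6-C9 is 2.26 Å long (bond order 0.19), N7-C3 is 2.44 Å long (0.14). How high is the barrier? The calculation gives a 15.5 kcal/mol barrier in electronic energy above the complex of the two partners at B3LYP-D3(BJ)/def2-SVP in the gas phase, beside a 19.4 kcal/mol barrier in electronic energy above the complex of the two partners at ωB97M-V/def2-TZVP//B3LYP-D3(BJ)/def2-SVP in the gas phase. Where does the transition state lie? The transition state lies at 38% of the stretch of the path in which the bonds change, and judged by how far the bond changes have come, the transition state is early. At what point of the stretch is each new bond half changed? N6-C9 is half changed at 50% of the stretch of the path in which the bonds change, and N7-C3 is half changed at 58% of that stretch. The same two pairs of atoms, N6 with C9 and N7 with C3, come up once more. 98% into the stretch of the path in which the bonds change, the electronic energy at B3LYP-D3(BJ)/def2-SVP in the gas phase stands at 35.8 kcal/mol below the complex of the two partners; N6-C9 is 1.44 Å long (bond order 1.07), N7-C3 is 1.58 Å long (0.89). At 98% of that stretch the path is not yet at its end: the energy there lies 11.8 kcal/mol above the minimum at the product end of the path. The step has a reaction energy in electronic energy between the minima at the two ends of the path at B3LYP-D3(BJ)/def2-SVP in the gas phase that comes to -47.6 kcal/mol.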